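Where between reactant and product does the transition state of this step lie?

The step as drawn is `CC(=O)N(C)[C:1](=[CH2:2])[CH2:5][N:6]=[N+:8]=[N-:9]>>CC(=O)N(C)[C:1]([CH2:2][N:9]=[N+:8]=[N-:6])=[CH2:5]`. As drawn, from left to right, this step is a [3,3]-sigmatropic shift of an allylic azide (Winstein rearrangement). The molecules on the two sides of this step are the same, though atoms have changed places: the step is degenerate.

Start with the structures. N6 is bonded to C5, a methylene carbon, and C5 is bonded to C1. C1 carries a double bond to the methylene carbon C2 and also the nitrogen of an amide, which bears a methyl group and an acetyl group. The azide chain runs N6, N8, N9, with N9 at its free end. N9-C2 has to form and N6-C5 has to break. In the same step, C5-C1 rises to a double bond and C1-C2 drops to a single bond.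

How long are the two reacting bonds at the saddle point? The optimised structure has 2.04 Å for N9-C2 and 2.09 Å for N6-C5 at the transition state. The ends of the path provide the reference: an N6-C5 distance of 1.48 Å at the reactant end of the path and an N9-C2 distance of 1.48 Å at the product end of the path.

How far has each bond changed? Here charges are IAO charges and bond orders are Wiberg bond orders in the IAO basis, at B3LYP-D3(BJ)/def2-SVP. The transition state has an N9-C2 bond order of 0.41 at the transition state and an N6-C5 bond order of 0.37. N9-C2 stands at 44% of its change in bond order, and N6-C5 stands at 61% of its change in bond order. Within the allyl unit, the saddle point shows a C5-C1 bond order of 1.41 and a C1-C2 bond order of 1.40. Along the azide chain, it shows an N8-N9 bond order of 1.85 and an N6-N8 bond order of 1.92.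

What happens to the charge on the two atoms of the new bond? N9 carries a charge of -0.21 e on N9 at the reactant end of the path and a charge of -0.31 e on N9 at the transition state. C2 carries a charge of -0.33 e on C2 at the reactant end of the path and a charge of -0.21 e on C2 at the transition state.

This gives the answer to the opening question: the two forming and breaking bonds have made 53% of their change in bond order on average, and the transition state is central. In addition, the path has a single stage.

How high is the barrier? For the energies, unless something else is named, an energy here is a free energy (harmonic, 1 atm) at ωB97M-V/def2-TZVP on geometries from B3LYP-D3(BJ)/def2-SVP in the gas phase and a barrier is counted from the minimum at the reactant end of the path. The calculation gives a 28.2 kcal/mol barrier at ωB97M-V/def2-TZVP//B3LYP-D3(BJ)/def2-SVP in the gas phase, in free energy (harmonic, 1 atm), above the minimum at the reactant end of the path.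

Where does the step end? It ends with a reaction energy of 3.2 kcal/mol at ωB97M-V/def2-TZVP//B3LYP-D3(BJ)/def2-SVP in the gas phase, in free energy (harmonic, 1 atm), between the minima at the two ends of the path.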